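How far along its path does the saddle point of this step lie, and does the step stand with the others of its class?

Let us go slowly, and begin with the structures as drawn: `C[C:7]#[N+:9][C-:5](c1cccc([N+](=O)[O-])c1)[CH:1]=[CH2:4]>>C[C:7]1=[N:9][C:5](c2cccc([N+](=O)[O-])c2)=[CH:1][CH2:4]1`. Read the left side atom by atom. C7 carries a methyl group and is joined to N9 by a triple bond. N9 carries the formal positive charge, has C5 as its other neighbour, and bears no substituent of its own. C5 carries the formal negative charge, and beside N9 it holds two groups: a phenyl ring with a nitro group in the meta position, and the vinyl group made of C1 and C4. C1 has one hydrogen, and C4 is the methylene end of that vinyl group, with two hydrogens. So the five reacting atoms stand in an open chain, C7, N9, C5, C1, C4, with the methyl group on one end atom, the aryl ring on the middle atom, and hydrogens alone on C1 and C4.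

The step drawn here, read from left to right, is a 1,5-electrocyclisation of a C-vinyl nitrile ylide.

Now take the changes one by one. The two ends of the chain, C7 and C4, are the atoms to watch. C7-C4 is the new bond: it forms, and a ring closes. Count the ring in the product on the right: C7, N9, C5, C1 and C4 make five ring atoms. That is the one bond that forms, and as drawn none breaks; the other three changes are changes of order along the chain. C7-N9, triple on the left, is a double bond on the right. C5-C1, single on the left, rises to a double bond. C1-C4, double on the left, drops to a single bond. The formal charges on N9 and C5 are gone on the right, and those of the nitro group remain. The groups stay on their atoms: the methyl group on C7, the aryl ring on C5, one hydrogen on C1, two on C4, which is now a ring methylene between C1 and C7. The bond to watch along the path is C7-C4, the one that forms.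

Energies are electronic, at B3LYP-D3(BJ)/def2-SVP in the gas phase, counted from the minimum at the reactant end of the path; how far a bond has come means the share made of its change in Wiberg bond order between the path's two ends. The barrier comes to 11.7 kcal/mol, the reaction energy to -42.5 kcal/mol. The saddle point has C7-C4 at 2.42 Å (bond order 0.31). 25%: so far the forming bond has come at the saddle point; over 66 steps of the class, computed alike, the median is 25%, and the middle eight tenths run from 24% to 25%: this step lies at the upper edge of that span, within a point of its end. Up to a reaction energy of -42.9 kcal/mol, their median, these steps make up the more downhill half, with saddle points at a median of 24%; the other half at 25%: within a point of each other: in this class the two halves do not part; this step is of the less downhill half. Three classes computed alike, in the order of their median reaction energies, each with that median and with the median of how far the bonds have come at its saddle points: this step's class, 66 steps: -42.9 kcal/mol, 25%; a 1,3-dipolar cycloaddition of a nitrile oxide to an alkene, 1,479 steps: -34.6 kcal/mol, 26%; a 1,3-borotropic shift of an allylboron compound, 135 steps: +4.5 kcal/mol, 54%. On a next step of this step's class allow for one point to either side of the class's median: eight of ten or more of its steps lie within that. On the same geometries the more reliable ωB97M-V/def2-TZVP gives this step a reaction energy of -52.1 kcal/mol. At ωB97M-V/def2-TZVP the median reaction energy for this step's class would be about -51 kcal/mol in place of -42.9 kcal/mol. At ωB97M-V/def2-TZVP the median reaction energy for the 1,3-dipolar cycloaddition of a nitrile oxide to an alkene would be about -45 kcal/mol in place of -34.6 kcal/mol.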